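A: Start with the drawing, `N[c:5]1[cH:9][n:2][nH][c:1]1N>>N[C:5]1=[CH:9][N:2]2N[C@@:1]21N`. The reactant `N[c:5]1[cH:9][n:2][nH][c:1]1N` is a five-membered ring with two adjacent nitrogen atoms and three carbon atoms. C1 carries an amino group and is bonded to the ring nitrogen that bears a hydrogen. C5 is bonded to C1 and carries the second amino group. C9 holds a hydrogen and links C5 to N2.

B: And the product `NC1=CN2N[C@]12N`?

A: C1-N2 forms across the ring. The three-membered ring consists of C1, N2 and the nitrogen bearing hydrogen. It shares the new bond with a four-membered ring of C1, C5, C9 and N2. As drawn, C1-C5 drops to a single bond, C5-C9 rises to a double bond, and C9-N2 drops to a single bond. C1 ends with four single bonds.

B: What would one expect from that alone?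

A: The forecaster reasoned that the conjugated ring system would have to be given up while two small rings are built. It reasoned that C1 would have to go from trigonal to tetrahedral, and that its amino group would lose conjugation on the way. The amino group on C5 was thought to offer no help to the new bond. The forecaster concluded that the barrier should be very high. It also expected a strongly endothermic step, so the transition state should resemble the product, with the new bond already short. The forecaster argued that a single forming bond should give a path in one stage, with no intermediate shoulder.

B: Then the conventions, before any number.

A: For the energies, what follows is electronic energy at B3LYP-D3(BJ)/def2-SVP in the gas phase wherever nothing else is named, with each barrier counted from the minimum at the reactant end of the path. For the bonding, the bond orders are of Wiberg's kind, in the IAO basis and the charges are IAO charges.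

B: Walk the path. Where do C1 and N2 stand on the reactant side of the top?

A: The calculation gives a point there: 24% into the stretch of the path in which the bonds change, the electronic energy at B3LYP-D3(BJ)/def2-SVP in the gas phase stands at 94.3 kcal/mol above the minimum at the reactant end of the path; C1-N2 is 1.90 Å long (bond order 0.36).

B: Where does the top itself lie?

A: According to the calculation, the transition state comes at 33% of the stretch of the path in which the bonds change. On its position: the blind forecast that the transition state would be late does not hold: judged by how far the bond changes have come, the transition state is early.

B: How high is it?

A: The calculation gives a barrier of 94.7 kcal/mol in electronic energy above the minimum at the reactant end of the path at B3LYP-D3(BJ)/def2-SVP in the gas phase. Single points on the same geometries give a barrier of 90.9 kcal/mol in electronic energy above the minimum at the reactant end of the path at ωB97M-V/def2-TZVP//B3LYP-D3(BJ)/def2-SVP in the gas phase.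

B: And the guessed height?

A: On the height, the blind forecast of 72.0 kcal/mol for the barrier in electronic energy above the minimum at the reactant end of the path at B3LYP-D3(BJ)/def2-SVP in the gas phase came out 22.7 kcal/mol too low.

B: Now look past the top, at the distance between C1 and N2 and at its bond order.

A: The calculation gives a point on the product side: 73% into the stretch of the path in which the bonds change, the electronic energy at B3LYP-D3(BJ)/def2-SVP in the gas phase stands at 87.7 kcal/mol above the minimum at the reactant end of the path; C1-N2 is 1.65 Å long (bond order 0.74).

B: Does anything interrupt the path between the two ends?

A: On the shape of the path, the blind forecast that the path would run in one stage holds: the path runs in one stage.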